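`O=[C:9]([N:3]=[N+:2]=[N-:6])[c:5]1cccc(Cl)c1`

Question: what are the molecules on the two sides of this step, and which bonds between labelled atoms are new and which are gone?

Answer: the carbonyl carbon C9 carries the oxygen, the azide nitrogen N3 and the ring carbon C5, as drawn in `O=[C:9]([N:3]=[N+:2]=[N-:6])[c:5]1cccc(Cl)c1>>[N:6]#[N:2].O=[C:9]=[N:3][c:5]1cccc(Cl)c1`. The step drawn here, read from left to right, is a Curtius rearrangement.

The left side holds one molecule, `[N-:6]=[N+:2]=[N:3][C:9](=O)[c:5]1cccc(Cl)c1`, a benzoyl azide with a chlorine on the benzene ring, meta to C5. Its azide group is the chain N3, N2, N6, with a positive formal charge on N2 and a negative one on N6. The right side holds two molecules. One is dinitrogen, `[N:6]#[N:2]`, made of N6 and N2 joined by a triple bond. The other is the isocyanate `O=[C:9]=[N:3][c:5]1cccc(Cl)c1`, in which N3 stands between C5 and C9, and C9 carries the oxygen by a double bond. C5 passes from C9 to N3: C5-N3 is the new bond and C5-C9 breaks. N3-N2 breaks as well, and C9-N3 rises to a double bond. The formal charges on N2 and N6 are gone on the product side.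

The two levels differ in how the energy is computed, not in the structures: the geometries are those of B3LYP-D3(BJ)/def2-SVP; the comparison is of electronic energies in the gas phase; each reaction energy is taken between the separate, relaxed molecules of the two sides. From B3LYP-D3(BJ)/def2-SVP to ωB97M-V/def2-TZVP this step's reaction energy goes from -44.2 kcal/mol to -53.1 kcal/mol; that is a shift of -8.9 kcal/mol. Within the class, over 224 counted steps, the shift has its median at -9.1 kcal/mol; -9.6 kcal/mol to -8.6 kcal/mol holds eight of ten; this step, one of those counted, lies inside that span. For a further step in this class, the estimate of the reaction energy at ωB97M-V/def2-TZVP is the value at B3LYP-D3(BJ)/def2-SVP less 9.1 kcal/mol, give or take 0.5 kcal/mol, that span's farthest reach from its median; it is the shift's spread that the margin measures: how near either level comes to the true value is another matter. Worked on this step, -44.2 kcal/mol less 9.1 kcal/mol makes -53.3 kcal/mol; the value computed at ωB97M-V/def2-TZVP is -53.1 kcal/mol, 0.2 kcal/mol away, inside the margin.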